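`C[C:4](=O)[O:7]/[CH:9]=[CH:3]\[C:8](c1ccccn1)=[O:1]`

What happens to the acetyl shift in this molecule when the 2-pyridyl group on the ketone carbon is replaced by a 4-methoxyphenyl group?

Let us begin with what stays the same, as that is most of the molecule. Both reactions run along one chain: the acetyl carbon C4 is bonded to O7, O7 to C9, C9 is double-bonded to C3, and C3 is bonded to the ketone carbon C8, which carries O1. You can follow the labels in `C[C:4](=O)[O:7]/[CH:9]=[CH:3]\[C:8](c1ccccn1)=[O:1]>>C[C:4](=O)[O:1]/[C:8](c1ccccn1)=[CH:3]\[CH:9]=[O:7]`. In both reactions the acetyl group moves from one oxygen to the other. O1-C4 forms and O7-C4 breaks. Along the chain, C9-O7 rises to a double bond and C8-C3 rises to a double bond, while O1-C8 drops to a single bond and C3-C9 drops to a single bond.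

One thing differs, the group on C8. The two starting molecules are `C[C:4](=O)[O:7]/[CH:9]=[CH:3]\[C:8](=[O:1])c1ccccn1` and `COc1ccc([C:8](=[O:1])/[CH:3]=[CH:9]\[O:7][C:4](C)=O)cc1`. The group is attached directly to a reacting atom: C8 forms and breaks no bond as drawn, but it exchanges its double bond to O1 for one to C3. O1, the atom that takes up the acetyl group, is its neighbour.

That leaves three questions for you to keep in mind. What does the change do to the barrier? What do the two bonds to C4 look like at each transition state? Where does each reaction end?

Energies come in with the first question, and here the level is ωB97M-V/def2-TZVP//B3LYP-D3(BJ)/def2-SVP in the gas phase and the energies are given in electronic energy, unless something else is named; a barrier is counted from the reactant at its lowest located minimum. In the calculation, going from the 2-pyridyl member to the 4-methoxyphenyl member lowers the barrier in electronic energy above the reactant at its lowest located minimum at ωB97M-V/def2-TZVP//B3LYP-D3(BJ)/def2-SVP in the gas phase by 1.2 kcal/mol, from 17.4 kcal/mol to 16.2 kcal/mol.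

Now for the transition states, and a note on terms: charges are IAO charges and bond orders are Wiberg bond orders in the IAO basis, at B3LYP-D3(BJ)/def2-SVP. The group sits on C8, and O1 is bonded to C8. The bond to ask about to begin with is therefore O1-C4, and then O7-C4, at the other end of the chain. In the optimised structures, O1-C4 at the transition state of the 2-pyridyl member, 1.76 Å, and O7-C4, 1.77 Å, are about the same. Turning to the other group, O1-C4 at the transition state of the 4-methoxyphenyl member, 1.75 Å, and O7-C4, 1.75 Å, are about the same.

What about the atoms around the moving acetyl group, in charge as well as in distance? Setting the two side by side, the two members are about the same in the O1-C4 distance, the O7-C4 distance, the charge on O1, the charge on O7 and the charge on C4, all at the transition state. As for the position of the saddle point along the path, the transition state is central in both members.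

Then the end of the step: the reaction energy in electronic energy between the separate, relaxed molecules of the two sides at ωB97M-V/def2-TZVP//B3LYP-D3(BJ)/def2-SVP in the gas phase for the 2-pyridyl member, 3.1 kcal/mol, and that for the 4-methoxyphenyl member, 2.9 kcal/mol, are about the same.

Finally, the calculation that supplied the geometries has barriers of its own: the barrier in electronic energy above the reactant at its lowest located minimum at B3LYP-D3(BJ)/def2-SVP in the gas phase for the 2-pyridyl member, 14.4 kcal/mol, is higher than that for the 4-methoxyphenyl member, 12.8 kcal/mol.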